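What exactly is meant by the barrier of this step, when several numbers can be quoted for one saddle point?

Look first at what is drawn: `CC(C)[O-:5].C[CH:9](C)[S+:8](C)C>>CC(C)[O:5][CH:9](C)C.C[S:8]C`. On the left, O5 bears the negative charge and sits on a carbon with two methyl groups. C9 likewise carries two methyl groups, and it is bonded to S8, which bears the positive charge and two methyl groups of its own. The new bond O5-C9 forms and C9-S8 breaks, and the right side holds two neutral molecules, an ether and a sulfide.

As drawn, from left to right, this step is a bimolecular nucleophilic substitution at an onium salt by an anion.

Before any calculation, a forecaster reasoned that the departing sulfide would be an excellent leaving group. It reasoned that the alkoxide oxygen would stay reactive in the continuum. The forecaster expected the methyl groups on both partners to have to pass each other at C9, and that this would raise the barrier. The forecaster thought the attraction between anion and cation would lower the energy of the encounter, but it reasoned that the continuum would screen this attraction. The whole step should run strongly downhill, the forecaster argued, with a strong carbon-oxygen bond replacing a weak carbon-sulfur bond and both charges vanishing. It also expected solvation of the separated ions to temper that gain.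

Now we need a convention for the number. Unless something else is named, an energy here is an electronic energy at ωB97M-V/def2-TZVP on geometries from B3LYP-D3(BJ)/ma-def2-SVP (with p functions on hydrogen) in a conductor-like polarizable continuum model of acetonitrile and a barrier is counted from the separated molecules; the geometries were optimised in that medium too. On that footing the calculation gives the step an 11.4 kcal/mol barrier above the separated molecules, in electronic energy at ωB97M-V/def2-TZVP//B3LYP-D3(BJ)/ma-def2-SVP (with p functions on hydrogen) in a conductor-like polarizable continuum model of acetonitrile. The blind forecast of 14.0 kcal/mol for the barrier in electronic energy above the separated molecules at ωB97M-V/def2-TZVP//B3LYP-D3(BJ)/ma-def2-SVP (with p functions on hydrogen) in a conductor-like polarizable continuum model of acetonitrile was 2.6 kcal/mol too high.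

Keep one thing in mind as we walk on: the saddle point stays the same, and only the quantity we read at it changes. The first stop is zero-point energy, where the climb comes out as a 10.6 kcal/mol barrier above the separated molecules, in electronic energy with zero-point energy at ωB97M-V/def2-TZVP//B3LYP-D3(BJ)/ma-def2-SVP (with p functions on hydrogen) in a conductor-like polarizable continuum model of acetonitrile.

The enthalpy of activation is the difference in heat content between the saddle point and the starting molecules, with vibrational and thermal motion counted along with the electronic energy. For this step the calculation has an 11.2 kcal/mol barrier above the separated molecules, in enthalpy at ωB97M-V/def2-TZVP//B3LYP-D3(BJ)/ma-def2-SVP (with p functions on hydrogen) in a conductor-like polarizable continuum model of acetonitrile.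

Free energy comes next, and here we meet a 20.6 kcal/mol barrier above the separated molecules, in free energy (harmonic, 1 atm) at ωB97M-V/def2-TZVP//B3LYP-D3(BJ)/ma-def2-SVP (with p functions on hydrogen) in a conductor-like polarizable continuum model of acetonitrile. A different treatment of the low modes brings us to a 22.0 kcal/mol barrier above the separated molecules, in free energy (low modes after Grimme, 1 atm) at ωB97M-V/def2-TZVP//B3LYP-D3(BJ)/ma-def2-SVP (with p functions on hydrogen) in a conductor-like polarizable continuum model of acetonitrile. The standard state is the final choice, and the same two treatments then stand at an 18.7 kcal/mol barrier above the separated molecules, in free energy (harmonic, 1 M) at ωB97M-V/def2-TZVP//B3LYP-D3(BJ)/ma-def2-SVP (with p functions on hydrogen) in a conductor-like polarizable continuum model of acetonitrile and a 20.2 kcal/mol barrier above the separated molecules, in free energy (low modes after Grimme, 1 M) at ωB97M-V/def2-TZVP//B3LYP-D3(BJ)/ma-def2-SVP (with p functions on hydrogen) in a conductor-like polarizable continuum model of acetonitrile.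

What happens if we keep the geometries and change the level of theory? With the saddle point and the minima on both sides kept as optimised at B3LYP-D3(BJ)/ma-def2-SVP (with p functions on hydrogen), the barrier in electronic energy above the separated molecules in a conductor-like polarizable continuum model of acetonitrile comes to 8.6 kcal/mol at B3LYP-D3(BJ)/ma-def2-SVP (with p functions on hydrogen), 7.4 kcal/mol at B3LYP-D3(BJ)/def2-TZVP, 12.1 kcal/mol at M06-2X/def2-TZVP, 10.6 kcal/mol at PBE0-D3(BJ)/def2-TZVP and 11.4 kcal/mol at ωB97M-V/def2-TZVP.

Finally, where does the step lead? The path ends with a reaction energy of -38.5 kcal/mol between the minima at the two ends of the path, in electronic energy at ωB97M-V/def2-TZVP//B3LYP-D3(BJ)/ma-def2-SVP (with p functions on hydrogen) in a conductor-like polarizable continuum model of acetonitrile. The geometry's own level has a reaction energy of -37.1 kcal/mol between the minima at the two ends of the path, in electronic energy at B3LYP-D3(BJ)/ma-def2-SVP (with p functions on hydrogen) in a conductor-like polarizable continuum model of acetonitrile. The calculation also reports a reaction energy of -47.8 kcal/mol between the separate, relaxed molecules of the two sides, in electronic energy at ωB97M-V/def2-TZVP//B3LYP-D3(BJ)/ma-def2-SVP (with p functions on hydrogen) in a conductor-like polarizable continuum model of acetonitrile. The blind forecast of -38.0 kcal/mol for the reaction energy in electronic energy between the separate, relaxed molecules of the two sides at ωB97M-V/def2-TZVP//B3LYP-D3(BJ)/ma-def2-SVP (with p functions on hydrogen) in a conductor-like polarizable continuum model of acetonitrile was 9.8 kcal/mol too high.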